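`C[C:9]1=[CH:10][CH2:6][S:1](=O)(=O)[CH2:2][CH:8]=[C:5]1C(F)F>>C/[C:9]([CH:10]=[CH2:6])=[C:5](\C(F)F)[CH:8]=[CH2:2].O=[S:1]=O`

`C[C:9]1=[CH:10][CH2:6][S:1](=O)(=O)[CH2:2][CH:8]=[C:5]1C#N>>C/[C:9]([CH:10]=[CH2:6])=[C:5](\C#N)[CH:8]=[CH2:2].O=[S:1]=O`

Each of the two reactions drawn here, read from left to right, is a cheletropic loss of sulfur dioxide from a 2,7-dihydrothiepine 1,1-dioxide to a hexa-1,3,5-triene whose middle double bond is cis along the chain.

The single change between the two: the group on C5, difluoromethyl in the difluoromethyl member and cyano in the cyano member. Everything else in the drawings is shared. Each reactant is a seven-membered ring of six carbons and one sulfur. S1 carries two oxygens and sits between the methylene carbons C6 and C2. The ring double bonds are C10-C9 and C5-C8, and C9, bonded to C5, carries a methyl group.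

The bond changes are the same for both members. C6-S1 breaks and C2-S1 breaks, and no new connection forms between atoms that were apart. Along the carbon chain, C6-C10 rises to a double bond, C9-C5 rises to a double bond and C8-C2 rises to a double bond, while C10-C9 drops to a single bond and C5-C8 drops to a single bond.

The changed group stays bonded to C5, and C5 keeps its three neighbours. Two of those bonds, C9-C5 and C5-C8, change as drawn. Neither breaking bond touches C5: C8 and C2 lie between it and S1 on one side, and C9, C10 and C6 on the other.

The products are sulfur dioxide and an open triene running C6, C10, C9, C5, C8, C2, with the methyl group on C9 and the member's own group on C5.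

Either member's barrier starts from the reactant at its lowest located minimum; the numbers compared are electronic energies at B3LYP-D3(BJ)/def2-SVP; one set of geometries, from the gas phase, serves both media; gaps of 1.0 kcal/mol or less are left uncalled.

The difluoromethyl member's barrier stands at 23.5 kcal/mol and the cyano member's at 21.3 kcal/mol in the gas phase, a gap of 2.2 kcal/mol with the cyano member as the lower.

The difluoromethyl member comes to a barrier of 24.7 kcal/mol in a conductor-like polarizable continuum model of acetonitrile, the cyano member to one of 22.5 kcal/mol, a gap of 2.2 kcal/mol with the cyano member as the lower.

Going from the gas phase to the conductor-like model of acetonitrile, the barrier of the difluoromethyl member moves by +1.2 kcal/mol, that of the cyano member by +1.2 kcal/mol: taken as the cyano member's barrier less the difluoromethyl member's, the gap is -2.2 kcal/mol before the change and after, the same to the tenth.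

Over 128 counted pairs, made of 92 reactions of this class, the same change of medium moves a barrier by 1.2 kcal/mol in the median and a pair's gap by 0.3 kcal/mol, sizes without sign; eight of ten gaps move by 0.6 kcal/mol or less; the order that is called in the gas phase, in 67 pairs, stands in the conductor-like model of acetonitrile in 61, is turned round in none and is too close to call in 6; the count takes in this pair too.

For a further pair of this class, the gap in the conductor-like model of acetonitrile is estimated as the gap in the gas phase, plus or minus 0.6 kcal/mol in eight cases of ten; a barrier by itself moves by 1.2 kcal/mol in the median, at least twice as far as a gap (0.3 kcal/mol); the 0.6 kcal/mol comes from the spread of the gaps' moves and says nothing of the error of the continuum model.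

Here the gap moves by 0.0 kcal/mol, which is within the allowance of 0.6 kcal/mol; and the order stands: the lower barrier is the cyano member's in the gas phase and in the conductor-like model of acetonitrile.

How often such an estimate holds was counted on some computed cases of the class; for further cases it may hold less often.

On the same geometries the more reliable ωB97M-V/def2-TZVP gives gas-phase barriers of 40.3 kcal/mol for the difluoromethyl member and 37.7 kcal/mol for the cyano member.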